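`C=CC[N+:6](=[CH2:1])[O-:8].CO/[CH:7]=[CH:3]/C>>C=CC[N:6]1[CH2:1][C@@H:7](OC)[C@H:3](C)[O:8]1`

`C=CC[N+:6](=[CH2:1])[O-:8].C/[CH:3]=[CH:7]/CO>>C=CC[N:6]1[CH2:1][C@@H:7](CO)[C@H:3](C)[O:8]1`

One class holds both reactions shown: taken from left to right as drawn, either one is a 1,3-dipolar cycloaddition of a nitrone to an alkene.

A methoxy group in the methoxy member, a hydroxymethyl group in the hydroxymethyl member: that is the single change between the two drawings. The left-hand side of each reaction has two separate molecules. One is the same nitrone in both members, with an allyl group and a formal positive charge on N6, a methylene end at C1 and a formal negative charge on O8. The other is an alkene with C7 double-bonded to C3 and a methyl group on C3. The right-hand side has one neutral molecule, a ring of five atoms running N6, C1, C7, C3, O8. In both reactions C1-C7 forms and O8-C3 forms, two new bonds that the left-hand side does not have. C1-N6 drops to a single bond, and so does C7-C3. The charges on N6 and O8 are gone. On each side of both reactions the changed group sits on C7, an atom whose bonds change. In the methoxy member the group's oxygen is attached directly to C7. In the hydroxymethyl member a methylene carbon is attached to C7 and carries the hydroxyl.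

Two reaction energies within 1.0 kcal/mol of each other are too close to call; otherwise the more negative one is named as the lower; one definition serves both members: right-hand side less left-hand side, taken between the separate, relaxed molecules of the two sides; reactants and products keep the structures optimised at B3LYP-D3(BJ)/def2-SVP, where their harmonic frequencies are computed as well; the reaction energies compared come from the single level B3LYP-D3(BJ)/def2-SVP, for the gas phase; in the free energies the temperature is 298.15 K and each molecule is an ideal gas at 1 atm; two molecules end as one in both reactions: translation and rotation are given up for vibration, a loss of entropy that the free energy counts and the electronic energy does not.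

The methoxy member has a reaction energy of -30.4 kcal/mol in electronic energy, the hydroxymethyl member one of -36.4 kcal/mol, so that the hydroxymethyl member lies 6.0 kcal/mol lower.

In free energy, -13.3 kcal/mol is computed as the reaction energy of the methoxy member, -17.5 kcal/mol as that of the hydroxymethyl member; the difference comes to 4.2 kcal/mol, and the lower value belongs to the hydroxymethyl member.

The hydroxymethyl member's reaction energy less the methoxy member's equals the energy of an exchange on paper, in which the hydroxymethyl member's reaction runs forwards and the methoxy member's backwards.

Between electronic energy and free energy the shifts in reaction energy are +17.1 kcal/mol for the methoxy member, +18.9 kcal/mol for the hydroxymethyl member: the difference goes from -6.0 kcal/mol to -4.2 kcal/mol, a change of 1.8 kcal/mol.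

For 286 pairs from 353 reactions of the class, a reaction energy shifts by 17.5 kcal/mol in the median, a difference by 0.5 kcal/mol (sizes only); eight in ten differences change by 1.0 kcal/mol at most; of 195 pairs with a lower member in electronic energy, that member is still the lower in free energy in 174, the other one in none, and the call is too close in 21; that count includes this pair.

Looking ahead to the next pair of this class, the difference in electronic energy serves as the estimate in free energy, to within 1.0 kcal/mol eight times out of ten; the lower member stays the lower in 174 of 195 pairs that can be ranked; for a single reaction energy the median shift is 17.5 kcal/mol, two times the difference's 0.5 kcal/mol or more; agreement between the two settings is counted; the accuracy of the harmonic treatment is a separate matter.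

For this pair the rule is off by 1.8 kcal/mol, a miss outside the 1.0 kcal/mol that covers eight pairs in ten; in electronic energy as in free energy, the lower reaction energy belongs to the hydroxymethyl member.

How often such an estimate holds was counted on some computed cases of the class; for further cases it may hold less often.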